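How far is the barrier of a step like this one corrected, and what margin do I keep on a further step of its kind?

Begin with the ring of atoms in which the bonds change: in `C[C:9](C)=[C:3](O)/[N:8]=[CH:1]/C>>C[C:9]1(C)[C:3](O)=[N:8][CH:1]1C` these are C1, N8, C3 and C9, and at the saddle point they form a ring of four atoms. The class of this step gathers steps that start from one molecule, drawn from a public data set and recomputed at one level, in each of which, as here, a carbon-carbon bond forms, a carbon-nitrogen single bond becomes a double bond, a carbon-carbon double bond becomes a single bond and a carbon-nitrogen double bond becomes a single bond. The sorting looks at the changing bonds and at which of them share an atom, at nothing beyond in the molecule; the members hold up to 10 non-hydrogen atoms.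

Now to the atoms of this step. The reactant is an open chain. C1 bears a methyl group and one hydrogen, and it is double-bonded to N8. N8 bears no hydrogen and is single-bonded to C3. C3 bears a hydroxyl group and is double-bonded to C9, which bears two methyl groups. C1 and C9 share no bond in this molecule. In the step, C9-C1 forms, C3-C9 drops to a single bond, C3-N8 rises to a double bond and C1-N8 drops to a single bond. The product holds a four-membered ring with one nitrogen in it. C9 now bears two methyl groups, C3 and C1; C1 bears its methyl group, its hydrogen, N8 and C9; C3 bears its hydroxyl group and a double bond to N8.

In this class one molecule passes through the saddle point; its barriers here are measured from the minimum at the reactant end of the path, at B3LYP-D3(BJ)/def2-SVP, gas phase, on that level's own geometries and harmonic frequencies. The energy that vibrations keep at absolute zero, the zero-point energy, differs between starting point and saddle point: that difference is added to the electronic barrier. This step's barrier: 34.2 kcal/mol in electronic energy, 33.7 kcal/mol with zero-point energy; the correction is -0.5 kcal/mol. 190 of this class's steps give a median correction of -0.9 kcal/mol; their middle four fifths span -1.7 kcal/mol to -0.4 kcal/mol; the step told here lies inside that range. With only the electronic barrier of a further step in hand: take off 0.9 kcal/mol, keep 0.8 kcal/mol as margin; at least four of five counted steps lay inside. Here: 33.3 kcal/mol with the median correction, 33.7 kcal/mol by the calculation: 0.4 kcal/mol apart, inside the margin.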